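The first thought on reading `C=[C:2](O)[N:5](N)/[C:8](O)=[N:6]/C>>C=[C:2](O)[N:6](C)/[C:8](O)=[N:5]/N` is that the carbon C2 changes nitrogens. C2 carries a hydroxyl group and a methylene end, and in the starting structure it is bonded to N5, which also bears an amino group. C8 carries a second hydroxyl group, is bonded to N5 and stands in a double bond to N6, which bears a methyl group. On the other side of the arrow C2 is bonded to N6, and the double bond from C8 runs to N5. Thus the N5-C2 bond breaks, the C2-N6 bond forms, N5-C8 rises to a double bond and C8-N6 drops to a single bond.

The forecaster pictured this as a shift of a carbon across a nitrogen-carbon-nitrogen framework. It reasoned that the only concerted route would be a four-membered cyclic transition state with C2 partially bonded to N5 and N6 at once. The forecaster argued that C2 would have to bridge the two nitrogens with a single p orbital. Overlap in that arrangement should be poor, and the pi system of the amidine unit should be largely disrupted. The forecaster thought the two hydroxyl groups might soften the charge at the bridging carbon. The amino and methyl groups might act as mild donors, but the forecaster judged that none of them would remove the awkward geometry. The barrier it expected would rest on that awkward geometry.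

The forecaster reasoned that the two ends of the step should be near mirror images. They should differ only in which nitrogen would carry the amino group and which the methyl group. The step should therefore be close to thermoneutral, and the transition state should be central. The forecaster expected the forming and breaking bonds to be of similar length. It expected C2-N6 to be slightly longer than N5-C2 because the amino-substituted nitrogen should hold the carbon slightly more tightly.

For the energies, unless something else is named, an energy here is an electronic energy at ωB97M-V/def2-TZVP on geometries from B3LYP-D3(BJ)/def2-SVP in the gas phase, and a barrier is counted from the minimum at the reactant end of the path. With the saddle point and the minima on both sides kept as optimised at B3LYP-D3(BJ)/def2-SVP, the barrier in electronic energy above the minimum at the reactant end of the path in the gas phase comes to 65.4 kcal/mol at B3LYP-D3(BJ)/def2-SVP, 65.8 kcal/mol at M06-2X/def2-TZVP and 63.6 kcal/mol at ωB97M-V/def2-TZVP. The blind forecast of 45.0 kcal/mol for the barrier in electronic energy above the minimum at the reactant end of the path at ωB97M-V/def2-TZVP//B3LYP-D3(BJ)/def2-SVP in the gas phase lies 18.6 kcal/mol under the calculated value. The balance between the two ends comes out as a reaction energy in electronic energy between the minima at the two ends of the path at ωB97M-V/def2-TZVP//B3LYP-D3(BJ)/def2-SVP in the gas phase that comes to 0.6 kcal/mol. The path runs in one stage.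

For N5-C2, the calculation has an N5-C2 distance of 1.44 Å at the reactant end of the path and an N5-C2 distance of 1.87 Å at the transition state. The forecast of 1.93 Å for N5-C2 is 0.06 Å longer than the calculated value and counts as a hit. For C2-N6, the optimised structures have a C2-N6 distance of 1.42 Å at the product end of the path and a C2-N6 distance of 1.83 Å at the transition state. The forecast of 1.97 Å for C2-N6 is 0.14 Å longer than the calculated value and counts as a hit. Side by side, N5-C2 at the transition state, 1.87 Å, is longer than C2-N6, 1.83 Å.

For the bonding, the charges are IAO charges and the bond orders are of Wiberg's kind, in the IAO basis, at B3LYP-D3(BJ)/def2-SVP. The migrating carbon appears as C2 with a charge of 0.30 e at the reactant end of the path and C2 with a charge of 0.37 e at the transition state. The nitrogen it leaves appears as N5 with a charge of -0.09 e at the reactant end of the path and N5 with a charge of -0.18 e at the transition state. The nitrogen it joins appears as N6 with a charge of -0.39 e at the reactant end of the path and N6 with a charge of -0.35 e at the transition state. The two bonds to the migrating carbon show a C2-N6 bond order of 0.51 and an N5-C2 bond order of 0.47. Within the amidine unit the saddle point has an N5-C8 bond order of 1.46 and a C8-N6 bond order of 1.27. C2-N6 has covered 49% of the way to its product bond order, and N5-C2 has covered 54% of the way to its product bond order. The two forming and breaking bonds have made 51% of their change in bond order on average, with a synchronicity of 0.95 at the transition state. At the transition state, N5-C2 and C2-N6 are about equally far along. The blind forecast that the transition state would be central holds: this is a central transition state.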